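`[Pd+:3](<-[OH:6][B-:5]([c:1]1sccc1)(O)O)([c:4]1ccc(c(c1S(=O)(=O)C(C)C)O)NC(N[C@@H]1CCCC[C@@H]1C)=O)<-[P:2](c1ccccc1)(C)C`

Next to the metal Pd3 sit an aryl ring through its carbon C4, a phosphine through P2, and the hydroxyl oxygen O6, which also belongs to the boron atom B5. Around B5 stand O6, two further hydroxyl groups and a thienyl ring, attached through C1, the ring carbon beside the sulfur. The drawing places a positive charge on Pd3 and a negative charge on B5, and both charges are gone from the product. The step reads `[Pd+:3](<-[OH:6][B-:5]([c:1]1sccc1)(O)O)([c:4]1ccc(c(c1S(=O)(=O)C(C)C)O)NC(N[C@@H]1CCCC[C@@H]1C)=O)<-[P:2](c1ccccc1)(C)C>>[Pd:3]([c:1]1cccs1)([c:4]1c(c(O)c(cc1)NC(N[C@H]1[C@@H](C)CCCC1)=O)S(=O)(=O)C(C)C)(<-[P:2](c1ccccc1)(C)C)<-[OH:6][B:5](O)O`. As drawn, the step is a transmetalation from boron to palladium. Of the groups on B5, the thienyl ring is the one that travels: C1 leaves B5 for Pd3. OrbMol v2 (a neural network potential) provided both geometries and energies. P2 belongs to dimethylphenylphosphine. The aryl ring on C4 carries, in sequence from the carbon beside C4, an isopropyl sulfonyl group, a hydroxyl group and a urea, whose far nitrogen holds a methylcyclohexyl ring. At the end, Pd3 holds both carbon groups and the phosphine, and O6 still attaches it to boric acid.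

The drawing leaves several matters open. Where is C1 before the step begins? The drawing leaves it out, but C1 bridges B5 and Pd3 from the start. How are the groups arranged around the metal during the transfer? At the transition state C1 stands opposite P2, and O6 opposite C4. The angle C4-Pd3-O6 passes from 176° at the start to 168° in the transition state and to 179° at the end. At the start the angle C4-Pd3-C1 is 112°, at the saddle point 97°, at the end 90°. How do the two bonds at C1 respond along the path? Pd3-C1 is 2.45 Å at the start, 2.13 Å in the transition state and 2.05 Å at the end. C1-B5 runs from 1.65 Å at the start to 2.00 Å at the saddle. What happens to the bonds that hold the other partners on the metal? Pd3-O6 is 2.12 Å at the start and 2.17 Å in the transition structure. Pd3-C4 comes to 1.99 Å at the transition state, against 1.99 Å at the start and 1.98 Å at the end. The potential approximates ωB97M-V in def2-TZVPD. What energy does the passage over the saddle point demand? The measure is gas-phase electronic energy, from the starting form, if nothing else is said. The transfer requires a climb of 9.8 kcal/mol in electronic energy to the saddle point, and the thermal treatment gives 9.2 kcal/mol as the free energy of activation at 298 K (low modes treated after Grimme). A single initial conformer underlies the barrier. The step ends 8.6 kcal/mol below its start in electronic energy. In free energy at 298 K, end minus start is -8.9 kcal/mol. The same saddle point presents a barrier of 18.4 kcal/mol in electronic energy for the way back. This is a single step of the cycle, from a complex taken as formed.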